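Student: How high is the barrier when the amide carbon of `[H]/N=C/C(N)=O` moves from the imine carbon to the imine nitrogen, and what does the transition state look like?

Tutor: Let me begin with somebody who had to answer you blind. That forecaster could see the two drawn structures, the list of bonds that change, and the method to be used. It saw no energy, no length and no bond order. The labelled reaction is `[H]/[N:3]=[CH:8]/[C:6](N)=O>>[H]/[C-:8]=[NH+:3]/[C:6](N)=O`. In it C6 is the carbonyl carbon of the amide group, C8 is the imine carbon and N3 is the imine nitrogen. The bond C6-C8 breaks, and C6-N3 forms. No hydrogen changes its place. In the product as drawn, `[H]/[C-:8]=[NH+:3]/[C:6](N)=O`, C8 carries a formal negative charge and N3 a formal positive one.

The forecaster pictured C6 bridging the two imine atoms on its way across, partly bonded to both. It reasoned that the neutral starting imine should be much more stable than the charge-separated product. The forecaster argued that such an energy-demanding step should push the transition state toward the product side, so it expected a late one. The breaking bond was expected to be well stretched there, and the new bond to nitrogen was expected to be fairly short already, because the forecaster thought that C6 must bond substantially to nitrogen before the product can be reached. For the barrier, the forecaster reasoned that the bridged arrangement and the lost conjugation of the carbonyl group should put the saddle point somewhat above the product.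

Now to the calculation, geometry first. The optimised saddle point has C6-N3 measuring 1.59 Å at the transition state. Regarding this new bond, the forecast of 1.65 Å for C6-N3 came out 0.06 Å too long, which counts as a hit. The old bond starts as C6-C8 measuring 1.51 Å at the reactant end of the path, and the same saddle point has C6-C8 measuring 1.72 Å at the transition state. The forecast of 1.90 Å for C6-C8 came out 0.18 Å too long.

Lengths tell only part of how far a bond has come, and bond orders tell the rest. A word on definitions: the bond orders are of Wiberg's kind, in the IAO basis and the charges are IAO charges, at B3LYP-D3(BJ)/def2-SVP. By that count, C6-N3 has made 68% of its change in bond order at the transition state, while C6-C8 has made 40% of its change in bond order. Over both bonds, the two forming and breaking bonds have made 54% of their change in bond order on average. On where the saddle point lies along the path, the blind forecast that the transition state would be late does not hold: the transition state is central.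

That leaves your question about the height. The convention comes first: the level is ωB97M-V/def2-TZVP//B3LYP-D3(BJ)/def2-SVP in the gas phase and the energies are given in electronic energy, unless something else is named; a barrier is counted from the minimum at the reactant end of the path. The other end of the path lies at a reaction energy in electronic energy between the minima at the two ends of the path at ωB97M-V/def2-TZVP//B3LYP-D3(BJ)/def2-SVP in the gas phase that comes to 31.7 kcal/mol. The climb to the saddle point comes out as a barrier in electronic energy above the minimum at the reactant end of the path at ωB97M-V/def2-TZVP//B3LYP-D3(BJ)/def2-SVP in the gas phase that comes to 76.7 kcal/mol. As to this height, the blind forecast of 65.0 kcal/mol for the barrier in electronic energy above the minimum at the reactant end of the path at ωB97M-V/def2-TZVP//B3LYP-D3(BJ)/def2-SVP in the gas phase came out 11.7 kcal/mol too low.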